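A: The forecaster's first thought on seeing the structures was that an ether should become an aldehyde: `C/[CH:9]=[CH:7]/[CH2:5][O:4]/[CH:2]=[CH:1]\c1ccccc1F>>C[C@H:9]([CH:7]=[CH2:5])[C@H:1](c1ccccc1F)[CH:2]=[O:4]`.

B: Which bonds change in the drawing?

A: C1-C9 forms and O4-C5 breaks in the same step. C2-O4 gains double-bond character, and so does C5-C7. C1-C2 drops to a single bond, and C7-C9 drops to a single bond as well. The step drawn here, read from left to right, is a Claisen-type [3,3]-sigmatropic rearrangement of an allyl vinyl or allyl aryl ether, sulfide or amine. The reacting atoms form a ring of six atoms at the saddle point, in a boat shape.

B: What did the boat mean to the forecaster?

A: The forecaster reasoned that a boat would suffer eclipsing along the forming and breaking bonds. It reasoned that the two ends of the array would repel each other. The boat path should therefore lie above the chair path.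

B: And the substituents?

A: C1 bears the fluorophenyl group, and C9 bears the methyl group. The forecaster argued that the aryl group would delocalize partial radical or charge character at C1. That should lower the barrier relative to the parent system and should loosen the forming bond. The methyl group was thought to add a small stabilisation of the same sort.

B: Where did that leave the barrier?

A: The forecaster concluded that the boat would add to the barrier of the parent chair, and it concluded that the two groups would take a little off again.

B: And the look of the saddle point?

A: The forecaster reasoned that the ring oxygen would polarize the reorganization of the bonds. It expected a comparatively short breaking bond and a comparatively long forming bond. The forecaster judged that both bonds would be roughly equally reorganized, and it concluded that the transition state would be central.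

B: Now the calculation. What happens at C1-C9?

A: The new bond ends with C1-C9 measuring 1.58 Å at the product end of the path. The optimised saddle point has C1-C9 measuring 2.58 Å at the transition state. The forecast of 2.25 Å for C1-C9 came out 0.33 Å too short.

B: And the bond that breaks?

A: It starts with O4-C5 measuring 1.43 Å at the reactant end of the path. The saddle point has O4-C5 measuring 2.14 Å at the transition state. The forecast of 1.95 Å for O4-C5 came out 0.19 Å too short.

B: How far along is each bond?

A: By bond order is meant the Wiberg bond order in the IAO basis, by charge the IAO charge, at B3LYP-D3(BJ)/def2-SVP. The saddle point carries C1-C9 with a bond order of 0.22 at the transition state and O4-C5 with a bond order of 0.28. Around the ring stand C2-O4 with a bond order of 1.48 and C1-C2 with a bond order of 1.42. On the other side stand C5-C7 with a bond order of 1.47 and C7-C9 with a bond order of 1.49. C1-C9 stands at 24% of its change in bond order, while O4-C5 stands at 70% of its change in bond order. The two bonds are thus less equally reorganized than the forecaster expected, with O4-C5 further along. The two forming and breaking bonds have made 47% of their change in bond order on average. The blind forecast that the transition state would be central holds: this is a central transition state.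

B: What of the sequence along the path?

A: The path has a single stage, and along the path O4-C5 changes before C1-C9.

B: What do the charges at the ether linkage do?

A: The calculation sets a charge of -0.34 e on O4 at the reactant end of the path beside a charge of -0.45 e on O4 at the transition state. Next door stand a charge of -0.04 e on C5 at the reactant end of the path and a charge of -0.14 e on C5 at the transition state.

B: What about the energy?

A: What follows is free energy (harmonic, 1 M) at B3LYP-D3(BJ)/def2-TZVP on geometries from B3LYP-D3(BJ)/def2-SVP in the gas phase, with each barrier counted from the reactant at its lowest located minimum, wherever nothing else is named. The step as a whole comes with a reaction energy that comes to -9.6 kcal/mol between the reactant and the product, each at its lowest located minimum, in free energy (harmonic, 1 M) at B3LYP-D3(BJ)/def2-TZVP//B3LYP-D3(BJ)/def2-SVP in the gas phase.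

B: And the climb to the saddle point?

A: With the saddle point and the minima on both sides kept as optimised at B3LYP-D3(BJ)/def2-SVP, the barrier in free energy (harmonic, 1 M) above the reactant at its lowest located minimum in the gas phase comes to 26.2 kcal/mol at B3LYP-D3(BJ)/def2-SVP, 30.4 kcal/mol at B3LYP/6-31G(d), 24.3 kcal/mol at B3LYP-D3(BJ)/6-31G(d), 35.3 kcal/mol at M06-2X/def2-TZVP and 25.1 kcal/mol at B3LYP-D3(BJ)/def2-TZVP. The blind forecast of 32.0 kcal/mol for the barrier in free energy (harmonic, 1 M) above the reactant at its lowest located minimum at B3LYP-D3(BJ)/def2-TZVP//B3LYP-D3(BJ)/def2-SVP in the gas phase came out 6.9 kcal/mol too high.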